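`C[C:2]#[N+:7][S-:3].CC(C)(C)[C:5]#[CH:6]>>CC(C)(C)[c:5]1[c:2](C)[n:7][s:3][cH:6]1`

`Fc1c(F)c(F)c([C:2]#[N+:7][S-:3])c(F)c1F.CC(C)(C)[C:5]#[CH:6]>>CC(C)(C)[c:5]1[c:2](-c2c(F)c(F)c(F)c(F)c2F)[n:7][s:3][cH:6]1`

The pair shown is made of two reactions of a single class: from left to right as drawn, a 1,3-dipolar cycloaddition of a nitrile sulfide to an alkyne each time.

Both the methyl member and the pentafluorophenyl member take the same alkyne, `[CH:6]#[C:5]C(C)(C)C`, whose triple bond C5-C6 carries a tert-butyl group on C5 and a hydrogen on C6. On the left-hand side of each reaction this alkyne stands beside a nitrile sulfide, an open chain of three atoms in which C2 is triply bonded to N7 and N7 is singly bonded to S3, with a formal positive charge on N7 and a formal negative charge on S3. The right-hand side of each reaction is one neutral molecule built on a five-membered ring. That ring runs from C2 through N7, S3, C6 and C5 back to C2. Two bonds form in both members, C2-C5 and S3-C6, and they join the two molecules of the left-hand side at both ends. No pair of bonded atoms comes apart: the triple bonds C2-N7 and C5-C6 of the left-hand side stand as ring bonds on the right-hand side. The members differ in one group, the substituent on C2: a methyl group in the methyl member, a pentafluorophenyl group in the pentafluorophenyl member. This group stands directly on C2, an atom whose bonds change, on the left-hand side and on the right-hand side alike. In the ring of the right-hand side, C2 lies between N7 and C5.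

In the solvent model no structure is relaxed again: reactants and products stand as optimised in the gas phase; either member's reaction energy is a difference between the separate, relaxed molecules of the two sides: right-hand side less left-hand side; lower means more negative or less positive, and a lower member is named only where the two differ by more than 1.0 kcal/mol; neither the kind of energy nor the level changes: each number is an electronic reaction energy at B3LYP-D3(BJ)/def2-SVP. For the reaction energy in the gas phase the calculation returns -76.7 kcal/mol for the methyl member and -78.9 kcal/mol for the pentafluorophenyl member, so that the pentafluorophenyl member lies 2.2 kcal/mol lower. The methyl member's reaction energy in a conductor-like polarizable continuum model of toluene amounts to -73.9 kcal/mol, the pentafluorophenyl member's to -77.9 kcal/mol; the pentafluorophenyl member's reaction energy is the lower of the two, by 4.0 kcal/mol. The pentafluorophenyl member's reaction energy less the methyl member's equals the energy of an exchange on paper, in which the pentafluorophenyl member's reaction runs forwards and the methyl member's backwards. As the medium changes, the methyl member's reaction energy shifts by +2.8 kcal/mol, the pentafluorophenyl member's by +1.0 kcal/mol; the difference reads -2.2 kcal/mol in the gas phase and -4.0 kcal/mol in the conductor-like model of toluene and so changes by 1.8 kcal/mol. For this class the count runs over 363 pairs, which draw on 281 reactions: the median sizes are 1.8 kcal/mol for the shift of a reaction energy and 0.2 kcal/mol for the change of a difference; in eight pairs out of ten the change stays at 0.6 kcal/mol or less; a lower member is named in the gas phase in 186 pairs; in the conductor-like model of toluene that member stays lower in 176, gives way in none, and the call is too close in 10; that count includes this pair. Looking ahead to the next pair of this class, the difference in the conductor-like model of toluene can be put equal to the one in the gas phase, a rule that is off by 0.6 kcal/mol or less eight times out of ten; the lower member stays the lower in 176 of 186 pairs that can be ranked; one reaction energy alone shifts by 1.8 kcal/mol in the median, at least double the 0.2 kcal/mol of a difference; the 0.6 kcal/mol reflects how the differences scatter, not how accurate the continuum model is. This pair: a change of 1.8 kcal/mol in the difference, outside the 0.6 kcal/mol that covers eight pairs in ten; the ranking is the same both times: the pentafluorophenyl member lies lower in the gas phase and in the conductor-like model of toluene.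

How often such an estimate holds was counted on some computed cases of the class; for further cases it may hold less often.

On the same geometries the more reliable ωB97M-V/def2-TZVP gives gas-phase reaction energies of -81.8 kcal/mol for the methyl member and -87.7 kcal/mol for the pentafluorophenyl member.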